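Which bonds change in the step `O=[N+]([O-])c1ccc(C[C:9]#[CH:4])cc1.C[S:7][OH:1]>>C[S@@:7](/[CH:4]=[CH:9]/Cc1ccc([N+](=O)[O-])cc1)=[O:1]`, how far have they come at the transition state, and how high is its barrier?

The answer opens with the frontier orbitals of the two molecules, where partner A is `[CH:4]#[C:9]Cc1ccc([N+](=O)[O-])cc1`, which bears C4 and C9, and partner B is `C[S:7][OH:1]`, which bears O1, H1 and S7. The calculation places the HOMO of partner A at -7.6 eV at B3LYP-D3(BJ)/def2-SVP and the HOMO of partner B at -6.1 eV at B3LYP-D3(BJ)/def2-SVP. The empty counterparts are the LUMO of partner A at -2.5 eV at B3LYP-D3(BJ)/def2-SVP and the LUMO of partner B at -0.1 eV at B3LYP-D3(BJ)/def2-SVP. Which pairing of filled and empty orbitals lies closer? The gap from the HOMO of partner A to the LUMO of partner B at B3LYP-D3(BJ)/def2-SVP, 7.5 eV, is larger than the gap from the HOMO of partner B to the LUMO of partner A at B3LYP-D3(BJ)/def2-SVP, 3.6 eV.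

Now the structures. In partner A, a triple bond joins C9 to the terminal carbon C4, and C9 carries a methylene group that leads to a ring bearing a nitro group. In partner B, S7 bears a methyl group and O1, and O1 bears H1. Two bonds form and one breaks: C9-H1 and C4-S7 form, and O1-H1 breaks. C9-C4 is triple in partner A and double in the product, and S7-O1 is single in partner B and double in the product. As drawn, from left to right, this step is a syn addition of a sulfenic acid to an alkyne over five centres, giving the vinyl sulfoxide.

Do these changes run as one event, and what does the saddle point look like? In the calculation, the path has a single stage, and along the path O1-H1 and C9-H1 change together. The optimised structure has 1.47 Å for C9-H1 and 2.34 Å for C4-S7 and 1.15 Å for O1-H1 at the transition state. For comparison, the path has O1-H1 measuring 0.98 Å at the reactant end of the path, C9-H1 measuring 1.10 Å at the product end of the path and C4-S7 measuring 1.81 Å.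

How far has each bond come? Bond orders are Wiberg bond orders in the IAO basis and charges are IAO charges, at B3LYP-D3(BJ)/def2-SVP. C9-H1 has made 36% of its change in bond order at the transition state, C4-S7 has made 47% of its change in bond order, and O1-H1 has made 37% of its change in bond order. Where does the saddle point lie between reactants and product? The three forming and breaking bonds have made 40% of their change in bond order on average, and this is an early transition state.

Which partner gives electrons on the way there? Partner B has given up 0.18 e of charge at the transition state. S7 carries 0.33 e on S7 at the reactant end of the path and 0.64 e on S7 at the transition state.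

Which atoms carry the motion across the saddle point? The structure has a single imaginary frequency of 816i cm-1; C9-H1 makes up 57% of the stretching of the three forming and breaking bonds in the imaginary mode, and O1-H1 makes up 42% of the stretching of the three forming and breaking bonds in the imaginary mode.

How high is the climb? In what comes next, unless something else is named, barriers are counted from the separated molecules and given in electronic energy, in the gas phase, at B3LYP-D3(BJ)/def2-TZVP//B3LYP-D3(BJ)/def2-SVP. The calculation arrives at a barrier of 11.6 kcal/mol at B3LYP-D3(BJ)/def2-TZVP//B3LYP-D3(BJ)/def2-SVP in the gas phase, in electronic energy, above the separated molecules.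

What does it cost to bend each partner into shape? The 19.6 kcal/mol of electronic energy to distort partner A, the 17.6 kcal/mol of electronic energy to distort partner B and the electronic interaction energy of -28.1 kcal/mol between them add up to the barrier of 9.1 kcal/mol in electronic energy above the separated molecules at B3LYP-D3(BJ)/def2-SVP in the gas phase.

Where does the step end? The product `C[S@](=O)/C=C/Cc1ccc([N+](=O)[O-])cc1` comes with a reaction energy of -33.2 kcal/mol at B3LYP-D3(BJ)/def2-TZVP//B3LYP-D3(BJ)/def2-SVP in the gas phase, in electronic energy, between the separate, relaxed molecules of the two sides.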